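Start at the reactant end of the path, where nothing has been joined yet and the two molecules are separate. Here is the drawing: `C[C:7]#[N+:3][O-:8].c1coc([C:2]#[N:6])n1>>C[c:7]1[n:3][o:8][c:2](-c2ncco2)[n:6]1`.

As drawn, from left to right, this step is a 1,3-dipolar cycloaddition of a nitrile oxide to a nitrile.

Read the left side atom by atom. In `C[C:7]#[N+:3][O-:8]`, C7 carries the methyl group and is drawn with a triple bond to N3; N3 has the positive charge and is bonded to O8, which has the negative charge. In `[N:6]#[C:2]c1ncco1`, the cyano group, C2 and N6 joined by a triple bond, is attached to the ring carbon between the oxygen and the nitrogen of a five-membered ring.

Now the right side. In `C[c:7]1[n:3][o:8][c:2](-c2ncco2)[n:6]1` two bonds have formed, C7-N6 and O8-C2, and a new five-membered ring runs C7, N3, O8, C2, N6 and back to C7. The methyl group stays on C7, and the old ring stays on C2, joined by a single bond to the new ring. No atom leaves: the product holds every atom of both starting molecules.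

What I want from the calculation is the height of the climb, its place on the path, and what the step pays back. The ground rules come next. The level is B3LYP-D3(BJ)/def2-SVP in the gas phase and the energies are given in electronic energy, unless something else is named; a barrier is counted from the complex of the two partners. The bond orders are of Wiberg's kind, in the IAO basis.

The atoms to watch are the pairs C7 with N6 and O8 with C2. 1% into the stretch of the path in which the bonds change, the electronic energy at B3LYP-D3(BJ)/def2-SVP in the gas phase stands at 11.3 kcal/mol above the complex of the two partners; C7-N6 is 2.43 Å long (bond order 0.06), O8-C2 is 2.47 Å long (0.07).

Where on that stretch does the top of the climb lie? The transition state lies at 32% of the stretch of the path in which the bonds change.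

How high is that top? The calculation puts it at an 18.1 kcal/mol barrier in electronic energy above the complex of the two partners at B3LYP-D3(BJ)/def2-SVP in the gas phase. A second method gives an 18.9 kcal/mol barrier in electronic energy above the complex of the two partners at ωB97M-V/def2-TZVP//B3LYP-D3(BJ)/def2-SVP in the gas phase.

How far have the forming bonds come at the top? The two forming bonds have made 23% of their change in bond order at the transition state, on average: by that measure (under 40% early, over 60% late) it is early; where it lies on the way, in per cent of the stretch, is another measure.

The path has a single stage.

Look again at C7-N6 and O8-C2. 77% into the stretch of the path in which the bonds change, the electronic energy at B3LYP-D3(BJ)/def2-SVP in the gas phase stands at 15.0 kcal/mol below the complex of the two partners; C7-N6 is 1.52 Å long (bond order 1.02), O8-C2 is 1.75 Å long (0.75). At 77% of that stretch the path is not yet at its end: the energy there lies 33.9 kcal/mol above the minimum at the product end of the path. The step has a reaction energy of -48.9 kcal/mol in electronic energy between the minima at the two ends of the path at B3LYP-D3(BJ)/def2-SVP in the gas phase.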